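The forecaster saw two drawn structures, `C=CCOC(=C)C1CCC1` and `C=CCCC(=O)C1CCC1`, the list of bonds that change, and the name of the method. It saw no energy, no length and no bond order. Everything it said about the saddle point had to come from the drawings.

What do the drawings say? In the labelled reactant `C1CC([C:6]([O:7][CH2:8][CH:9]=[CH2:5])=[CH2:4])C1`, C6 carries a cyclobutyl ring, the oxygen O7 and a terminal methylene, C4. O7 is joined to C8, and the allyl chain runs on through C9 to C5. In the product C4-C5 forms and O7-C8 breaks. C6-O7 rises to a double bond, and C8-C9 rises to a double bond. C4-C6 drops to a single bond, and C9-C5 drops to a single bond. The cyclobutyl ring is drawn alike on both sides.

How high did the forecaster put the barrier? The forecaster reasoned that the alkyl group on C6 would feed electron density into the developing carbonyl group. It reasoned that this would steady the partial positive character building on C6 as the oxygen departs. The barrier should therefore come out somewhat below that of the unsubstituted parent, in the forecaster's view.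

What did it say about the two lengths? The forecaster pictured the six atoms C4, C6, O7, C8, C9 and C5 arranged as a chair. The breaking bond was expected to be stretched past its normal length but not yet gone. The forming bond was expected to be still long.

Where did it place the saddle point? The forecaster thought that the gain of a carbonyl group should bring the saddle point on before the bond changes were far along. The forecaster weighed the stretched breaking bond against the distant forming bond and judged the transition state to be central.

Now the geometry. In the calculation the reacting atoms form a ring of six atoms in a chair shape, and the saddle point carries a single imaginary frequency of 466i cm-1. The bond to be made starts the comparison: the optimised structure has C4-C5 at 2.35 Å at the transition state, against C4-C5 at 1.54 Å at the product end of the path. The blind forecast of 2.25 Å for C4-C5 at the transition state was 0.10 Å too short, which counts as a hit.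

The bond from oxygen to the allyl carbon comes next. The path starts with O7-C8 at 1.42 Å at the reactant end of the path, and the saddle point shows O7-C8 at 1.89 Å at the transition state. On this distance, the forecast of 1.95 Å for O7-C8 was 0.06 Å too long, which counts as a hit.

How far have the bonds come? A word on terms: by bond order is meant the Wiberg bond order in the IAO basis, by charge the IAO charge, at B3LYP-D3(BJ)/def2-SVP. At the saddle point the structure has a C4-C5 bond order of 0.31 at the transition state and an O7-C8 bond order of 0.47. In terms of progress, C4-C5 stands at 31% of its change in bond order, and O7-C8 stands at 50% of its change in bond order. For the pair, the two forming and breaking bonds have made 41% of their change in bond order on average. As to the place of the saddle point along the way, the blind forecast that the transition state would be central holds: this is a central transition state.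

What remains is the energy. For the convention, what follows is electronic energy at ωB97M-V/def2-TZVP on geometries from B3LYP-D3(BJ)/def2-SVP in the gas phase wherever nothing else is named, with each barrier counted from the reactant at its lowest located minimum. The product side lies at a reaction energy in electronic energy between the separate, relaxed molecules of the two sides at ωB97M-V/def2-TZVP//B3LYP-D3(BJ)/def2-SVP in the gas phase that comes to -20.4 kcal/mol. The functional that gave the geometry yields a barrier in electronic energy above the reactant at its lowest located minimum at B3LYP-D3(BJ)/def2-SVP in the gas phase that comes to 27.6 kcal/mol. The climb to the chair comes out as a barrier in electronic energy above the reactant at its lowest located minimum at ωB97M-V/def2-TZVP//B3LYP-D3(BJ)/def2-SVP in the gas phase that comes to 32.5 kcal/mol. The blind forecast of 27.0 kcal/mol for the barrier in electronic energy above the reactant at its lowest located minimum at ωB97M-V/def2-TZVP//B3LYP-D3(BJ)/def2-SVP in the gas phase was 5.5 kcal/mol too low.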